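`C[N:3]=[N+:2]=[N-:4].C[C:7]#[C:1]c1cccc(C#N)c1`

You begin with a ring of five atoms at the saddle point, N3, N2, N4, C1 and C7, the atoms in which the bonds change, and here is the step that holds them: `C[N:3]=[N+:2]=[N-:4].C[C:7]#[C:1]c1cccc(C#N)c1>>C[n:3]1[n:2][n:4][c:1](-c2cccc(C#N)c2)[c:7]1C`. As drawn, from left to right, this step is a 1,3-dipolar cycloaddition of an azide to an alkyne. What are the two molecules? On the left stands methyl azide, `C[N:3]=[N+:2]=[N-:4]`, a chain of three nitrogen atoms. N3 bears the methyl group and is drawn with a double bond to N2. N2 carries the formal plus charge and has a second double bond, to N4, the end of the chain, which carries the formal minus charge. Its partner is `C[C:7]#[C:1]c1cccc(C#N)c1`, an alkyne with a triple bond between C7 and C1. What sits on those two carbons? C7 bears a methyl group; C1 bears a benzene ring, and that ring has a cyano group at the meta position. Which atoms join? The drawing pairs N3 with C7 and N4 with C1, and two bonds form: N3-C7 and N4-C1. What is new in the product, `C[c:7]1[c:1](-c2cccc(C#N)c2)[n:4][n:2][n:3]1C`? It has a triazole ring, in which N3-N2, N2-N4 and C7-C1 are now ring bonds. The methyl groups stand on the neighbours N3 and C7, and the cyanophenyl group stands on C1, next to N4. In this class two molecules meet at the saddle point; level, geometries and harmonic frequencies: B3LYP-D3(BJ)/def2-SVP, gas phase; both barriers count from the separated molecules. At absolute zero the vibrations still hold energy, the zero-point energy; its change up to the saddle point corrects the electronic barrier. This step has an electronic barrier of 15.8 kcal/mol; with zero-point energy it stands at 16.6 kcal/mol: a correction of +0.8 kcal/mol. The class is counted over 177 steps: their median correction is +0.7 kcal/mol, and four in five of them fall between +0.5 kcal/mol and +0.9 kcal/mol; the step told here lies inside that range. To estimate a further step of this class, add 0.7 kcal/mol to its electronic barrier and expect to be within 0.2 kcal/mol, as for at least four in five counted steps. Here: 15.8 kcal/mol plus 0.7 kcal/mol makes 16.5 kcal/mol, against 16.6 kcal/mol computed: 0.1 kcal/mol apart, inside the margin.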